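Which bonds have to be made, and which broken, in `Clc1ccc(/[CH:5]=[S+:8]/[O-:1])cc1.[CH:4]#[CH:6]>>Clc1ccc([C@@H:5]2[S:8][O:1][CH:6]=[CH:4]2)cc1`? The step drawn here, read from left to right, is a 1,3-dipolar cycloaddition of a sulfine (a thiocarbonyl oxide) to an alkyne. Two bonds have to be made, C5-C4 and O1-C6: you find them by looking for atoms that stand apart on the left and joined on the right. Does anything break? Read both sides and you see that every pair of atoms joined on the left is still joined on the right. C5-S8 drops to a single bond, and C4-C6 drops to a double bond. O1-S8 is drawn as a single bond on both sides.

What does each molecule bring? Take the sulfine `[O-:1]/[S+:8]=[CH:5]/c1ccc(Cl)cc1` to begin with. C5 carries one hydrogen and a phenyl ring, with a chlorine para to C5 on that ring. C5 is double-bonded to S8, which bears a formal plus charge, and S8 holds O1, which bears a formal minus charge. The other molecule, `[CH:4]#[CH:6]`, is acetylene: just C4 and C6, joined by a triple bond, with one hydrogen on each. Which end goes to which? As drawn, C5 goes to C4 and O1 goes to C6, and the two alkyne carbons bear the same groups. At the saddle point the reacting atoms form a ring of five atoms. And what is new in the product, `Clc1ccc([C@H:5]2[CH:4]=[CH:6][O:1][S:8]2)cc1`? It has a five-membered ring of C5, C4, C6, O1 and S8, the formal charges are gone, and C5 is now a stereocentre bearing hydrogen, the chlorophenyl group, S8 and C4.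

Geometries from B3LYP-D3(BJ)/def2-SVP; on them electronic energies in the gas phase, barriers from the separated molecules. The barrier of this step: 10.3 kcal/mol at B3LYP-D3(BJ)/def2-SVP; 19.2 kcal/mol at ωB97M-V/def2-TZVP; the move, +8.9 kcal/mol. Among the 511 steps of its class computed alike the median move is +10.6 kcal/mol; between +9.5 kcal/mol and +11.7 kcal/mol lie eight of ten: this step lies under the lower end of that span. For a next step of this class computed alike: add the class's median to the barrier at B3LYP-D3(BJ)/def2-SVP and allow for 1.1 kcal/mol: so near the sum came to the barrier at ωB97M-V/def2-TZVP in eight of ten or more of these steps. For this step the sum did not come within the allowance: 20.9 kcal/mol, 1.7 kcal/mol from its barrier at ωB97M-V/def2-TZVP.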